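As drawn, `C[C:2](=O)[N:5](C)/[C:4](C)=[N:9]/c1cccc(F)c1>>C[C:2](=O)[N:9](c1cccc(F)c1)/[C:4](C)=[N:5]/C` has an acetyl group on N5, a nitrogen that also carries a methyl group, and a phenyl ring with a meta fluorine on the other nitrogen, N9. The step drawn here, read from left to right, is a 1,3-shift of an acyl group between the two nitrogens of an amidine.

Both nitrogens are bonded to C4, the amidine carbon, which carries a methyl group of its own. In the reactant, N5 has three single bonds: to the acetyl carbon C2, to C4 and to its methyl carbon. N9 has two neighbours, joined to C4 by a double bond and to the ring by a single bond. C2 bears a doubly bonded oxygen and a methyl group in addition to N5. The fluorine lies outside the reacting atoms: on the ring, one further carbon separates the carbon bonded to N9 from the carbon bearing fluorine.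

Four bonds change, all among C2, N5, C4 and N9. C2-N5 breaks and C2-N9 forms. N5-C4 rises to a double bond, and C4-N9 drops to a single bond. C4 keeps its three neighbours, N5, N9 and its methyl carbon, and only the order of its bonds to the two nitrogens changes. The methyl groups on C2, C4 and N5, the carbonyl oxygen and the fluorinated ring all remain on the atoms that carry them in the reactant. In the product, N9 bears the acetyl group and the ring, and N5 bears its methyl group and the new double bond to C4.

Counted from the reactant at its lowest located minimum; in this class one molecule passes through the saddle point; all at B3LYP-D3(BJ)/def2-SVP in the gas phase, the geometries and harmonic frequencies too. Added here is the change in zero-point energy, the energy that a molecule's vibrations keep even at absolute zero. This reaction's barrier: 30.2 kcal/mol in electronic energy, 28.4 kcal/mol with zero-point energy; the correction is -1.8 kcal/mol. Four in five of 59 counted reactions of the class show a correction from -2.0 kcal/mol to -1.4 kcal/mol, median -1.7 kcal/mol. What to try on a further reaction of the class: take off 1.7 kcal/mol, allow a margin of 0.3 kcal/mol; at least four cases in five stayed inside that. For this reaction the median correction gives 28.5 kcal/mol, the computed barrier 28.4 kcal/mol: a gap of 0.1 kcal/mol, inside the margin.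

How often such an estimate holds was counted on some computed cases of the class; for further cases it may hold less often.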